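How far along its path does the saddle point of this step lie, and where does that place the step among the others of its class?

At the reactant end of the path, before any bond has started to change, there are two molecules: the triazine `c1cnncn1` and methyl acrylate, `C=CC(=O)OC`. The step as drawn, with labels on the reacting atoms, is `[cH:9]1[cH:1][n:4][n:3][cH:8][n:2]1.COC(=O)[CH:6]=[CH2:11]>>COC(=O)[C@@H:6]1[C@H:8]2[N:3]=[N:4][C@H:1]([CH:9]=[N:2]2)[CH2:11]1`.

As drawn, from left to right, this step is a Diels-Alder reaction of an azine with an alkene.

The azine is a six-membered ring of three carbon and three nitrogen atoms. Going round it, the atoms run C9, C1, N4, N3, C8, N2 and back to C9. Each of the three ring carbons bears one hydrogen, and the ring carries no other group. The alkene has two carbons: C11 is a methylene end with two hydrogens, and C6 bears one hydrogen and the ester group, which is joined to C6 through its carbonyl carbon.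

Two bonds form, C1-C11 and C8-C6, and C1 and C8 stand opposite each other in the ring. No bond breaks. Every other change is a change of bond order. C11-C6 drops to a single bond. In the ring, C1-N4, N3-C8, C9-C1 and C8-N2 each drop to a single bond, while N4-N3 rises to a double bond and C9-N2 rises to a double bond.

The product is `COC(=O)[C@H:6]1[CH2:11][C@H:1]2[CH:9]=[N:2][C@@H:8]1[N:3]=[N:4]2`, a bicyclic compound with C1 and C8 as its bridgeheads. Three bridges of two atoms join them: N3 and N4 with a double bond between them, N2 and C9 with a double bond between them, and C6 and C11 with a single bond between them.

The reacting atoms differ in what they carry as drawn. C8 has two ring nitrogens as neighbours, N2 and N3. C1 has one ring nitrogen, N4, and C9 as its other ring neighbour. C6, with the ester group, ends up bonded to C8, and C11, with its two hydrogens, ends up bonded to C1. The ester group therefore stands on the carbon next to the bridgehead that lies between two nitrogens.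

How far a bond has come means the share that it has made of its change in Wiberg bond order between the path's two ends; energies are electronic, at B3LYP-D3(BJ)/def2-SVP, in the gas phase, counted from the complex of the two partners.

The barrier comes to 21.3 kcal/mol, the reaction energy to -7.7 kcal/mol.

At the saddle point C1-C11 measures 2.06 Å (bond order 0.45) and C8-C6 measures 2.18 Å (bond order 0.36).

The 210 steps of its class, computed alike, have a median of 42% for how far the two forming bonds have come at the saddle point, and eight of ten lie between 39% and 44%; here it is 43% on the mean: this step lies at the upper edge of that span.

Of these steps the half with a reaction energy of -7.0 kcal/mol or under has its saddle points at a median of 41%, the other half at 43%: in this class the bonds have come less far at the saddle points of the more downhill steps; this step is of the more downhill half.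

Taken class by class, 87 classes computed alike: the classes' saddle points lie at a median of 27% in the third with the most downhill median reaction energies (-107.9 kcal/mol to -31.5 kcal/mol), 39% in the middle third, 51% in the third at the uphill end (-9.5 kcal/mol to +39.7 kcal/mol); this step's class, at -7.0 kcal/mol, belongs to the last third; for related steps textbooks know this direction, the more downhill the earlier the saddle point, as the Hammond postulate. For steps of this kind the more reliable ωB97M-V/def2-TZVP puts the reaction energy about 6 kcal/mol lower than B3LYP-D3(BJ)/def2-SVP does, which would make it about -14 kcal/mol for this step. At ωB97M-V/def2-TZVP the median reaction energy for this step's class would be about -13 kcal/mol in place of -7.0 kcal/mol.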